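Look at the reaction as drawn, `C[O:1]/[C:9](N)=[CH:6]\[C:8]#N>>C[O:1][C:8]#N.N[C:9]#[CH:6]`: C9 bears a methoxy group through O1 and also an amino group, while C6, its partner in the double bond, bears one hydrogen and a cyano group whose carbon is C8. A class here gathers steps in which the same bonds change; in this step a carbon-oxygen bond forms, a carbon-carbon bond breaks, a carbon-oxygen bond breaks and a carbon-carbon double bond becomes a triple bond; its fellow members are steps that start from one molecule, from a public data set, recomputed here. The class takes in which changing bonds share an atom and leaves out all else in a structure; in size the members go up to 10 non-hydrogen atoms.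

What are you looking at here? The reactant is one open-chain molecule, an alkene with a methoxy group and an amino group on one carbon and a cyano group on the other. As drawn, O1 and C8 stand cis across the C9-C6 double bond. Which bonds change? Take the oxygen O1: the C9-O1 bond breaks and the new O1-C8 bond forms. Now take C8: the C6-C8 bond breaks. And where do those changes leave C9 and C6? The C9-C6 double bond becomes a triple bond. Which atoms make up the ring at the saddle point? O1, C9, C6 and C8, a ring of four atoms. What do you get out? Two molecules: methyl cyanate, where C8 now bears O1, and ethynamine, where C9 bears only the amino group and C6.

Both barriers are electronic energies in the gas phase, counted from the minimum at the reactant end of the path, on geometries from B3LYP-D3(BJ)/def2-SVP. At B3LYP/def2-SVP this step's barrier is 91.8 kcal/mol, at B3LYP-D3(BJ)/def2-SVP 92.5 kcal/mol: a move by +0.7 kcal/mol. Over 87 steps of the class, computed alike, that change has a median of +0.1 kcal/mol; its middle eight tenths run from -0.6 kcal/mol to +0.7 kcal/mol: this step lies at the upper edge of that span. A small median move, +0.1 kcal/mol: the allowance is what to mind; what carries over to a next step computed alike is the barrier at B3LYP/def2-SVP plus the class's median, with an allowance of 0.7 kcal/mol, as an estimate of the barrier at B3LYP-D3(BJ)/def2-SVP: it held in eight of ten or more of these steps. Left as it stands, this step's 91.8 kcal/mol at B3LYP/def2-SVP lies 0.7 kcal/mol from its barrier at B3LYP-D3(BJ)/def2-SVP; the class's median added gives a sum of 91.9 kcal/mol, 0.6 kcal/mol away: within the allowance. This step belongs to the 87 steps counted.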